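`c1c[n:9][c:8]([N:1]=[N+:2]=[N-:6])cn1`

How high is the barrier for this ring closure, and which of the many possible numbers should I quote?

Good question, and we start with the drawing, before any energy. The reactant has one six-membered ring with two nitrogens in it. The azide chain N1, N2, N6 hangs on C8. The ring nitrogen N9 is the direct neighbour of C8, and a second ring nitrogen stands across the ring from it. Here is the step as drawn: `c1c[n:9][c:8]([N:1]=[N+:2]=[N-:6])cn1>>c1c[n:9]2[n:6][n:2][n:1][c:8]2cn1`.

As drawn, from left to right, this step is an azide-tetrazole ring closure.

Only one new bond is drawn, N9-N6, and no drawn bond breaks. The product carries a five-membered ring fused to the six-membered one.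

What could one foresee from the structures alone? The forecaster reasoned that the lone pair on N9 would have to attack N6. It thought the second ring nitrogen would make N9 a weaker donor. The forecaster pictured the barrier as the cost of bending the chain toward N9 and rehybridizing N2. It reasoned that the poor donor power of N9 would add to that cost. For the product, the forecaster argued that a formally positive bridgehead nitrogen would sit in an already electron-deficient ring, but was mistaken about the charge: N9 is neutral as drawn, and formally positive only in charge-separated resonance forms. On the forecaster's premise, the fused product should then gain little stabilisation. The gas phase should offer the more polar fused form no help. The forecaster concluded that the open azide should be the lower form.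

Now for numbers, and first the convention: barriers are counted from the reactant at its lowest located minimum; unless something else is named they are given in electronic energy, in the gas phase, at ωB97M-V/def2-TZVP//B3LYP-D3(BJ)/def2-SVP. The bare electronic energy is where we begin, and the calculation arrives at a barrier of 20.9 kcal/mol in electronic energy above the reactant at its lowest located minimum at ωB97M-V/def2-TZVP//B3LYP-D3(BJ)/def2-SVP in the gas phase.

The blind forecast of 23.0 kcal/mol for the barrier in electronic energy above the reactant at its lowest located minimum at ωB97M-V/def2-TZVP//B3LYP-D3(BJ)/def2-SVP in the gas phase lies 2.1 kcal/mol over the calculated value.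

Next we refine the kind of energy, one term at a time. Zero-point energy is the vibrational energy that a molecule keeps even in its lowest vibrational state. Including it, the step has a barrier of 20.4 kcal/mol in electronic energy with zero-point energy above the reactant at its lowest located minimum at ωB97M-V/def2-TZVP//B3LYP-D3(BJ)/def2-SVP in the gas phase. Enthalpy is the next stop, with a barrier of 19.7 kcal/mol in enthalpy above the reactant at its lowest located minimum at ωB97M-V/def2-TZVP//B3LYP-D3(BJ)/def2-SVP in the gas phase. Free energy follows, and here the step shows a barrier of 21.2 kcal/mol in free energy (harmonic, 1 atm) above the reactant at its lowest located minimum at ωB97M-V/def2-TZVP//B3LYP-D3(BJ)/def2-SVP in the gas phase. Going from electronic energy to free energy (harmonic, 1 atm) at B3LYP-D3(BJ)/def2-SVP in the gas phase moves the barrier, counted from the reactant at its lowest located minimum, by 0.3 kcal/mol, which counts as about the same. The treatment of low modes comes next, and it brings a barrier of 21.1 kcal/mol in free energy (low modes after Grimme, 1 atm) above the reactant at its lowest located minimum at ωB97M-V/def2-TZVP//B3LYP-D3(BJ)/def2-SVP in the gas phase. The standard state is the last choice, and here we read a barrier of 21.2 kcal/mol in free energy (harmonic, 1 M) above the reactant at its lowest located minimum at ωB97M-V/def2-TZVP//B3LYP-D3(BJ)/def2-SVP in the gas phase. Its partner is a barrier of 21.1 kcal/mol in free energy (low modes after Grimme, 1 M) above the reactant at its lowest located minimum at ωB97M-V/def2-TZVP//B3LYP-D3(BJ)/def2-SVP in the gas phase.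

Where does the step lead?

The path ends with a -3.0 kcal/mol reaction energy in electronic energy between the minima at the two ends of the path at ωB97M-V/def2-TZVP//B3LYP-D3(BJ)/def2-SVP in the gas phase. The relaxed molecules show a -3.0 kcal/mol reaction energy in electronic energy between the separate, relaxed molecules of the two sides at ωB97M-V/def2-TZVP//B3LYP-D3(BJ)/def2-SVP in the gas phase. The geometry method itself has a 2.9 kcal/mol reaction energy in electronic energy between the minima at the two ends of the path at B3LYP-D3(BJ)/def2-SVP in the gas phase.

The blind forecast of 1.0 kcal/mol for the reaction energy in electronic energy between the separate, relaxed molecules of the two sides at ωB97M-V/def2-TZVP//B3LYP-D3(BJ)/def2-SVP in the gas phase lies 4.0 kcal/mol over the calculated value.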